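Take `C[C:8](=[CH2:1])[CH2:6][S@@:2](C)=[N:9]S(=O)(=O)CC#N>>C[C:8]([CH2:1][N:9](S(=O)(=O)CC#N)[S:2]C)=[CH2:6]`: one bond has to be made, C1-N9, and one has to be broken, C6-S2. Now follow the labels through the drawing. In the reactant, S2 carries a methyl group and stands doubly bonded to N9, and N9 carries the sulfonyl group with the cyano group at the end of its chain. C6 is the methylene carbon that ties S2 to C8, and C1 is the methylene end of the double bond at C8. On the product side, N9 is bonded to C1, to S2 and to the sulfonyl group, and S2 still has its methyl group. What becomes of the double bond? C1-C8 drops to a single bond, and C8-C6 rises to a double bond, while S2-N9 drops from a double to a single bond. As drawn, from left to right, this step is a [2,3] rearrangement of an allyl sulfilimine to an N-allyl sulfenamide.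

Two questions stay open for now. How high is the barrier to this step? And how far does that number differ from one level to the next?

You begin with the structures. The saddle point and the minima on both sides were optimised at B3LYP-D3(BJ)/def2-SVP, and every other level you meet today is a single point on those structures. Unless something else is named, an energy here is an electronic energy at B3LYP-D3(BJ)/def2-SVP in the gas phase and a barrier is counted from the reactant at its lowest located minimum. So what does the climb from the reactant come to? The calculation gives a 12.3 kcal/mol barrier in electronic energy above the reactant at its lowest located minimum at B3LYP-D3(BJ)/def2-SVP in the gas phase. And the two ends of the step? Between them lies a -22.4 kcal/mol reaction energy in electronic energy between the reactant and the product, each at its lowest located minimum at B3LYP-D3(BJ)/def2-SVP in the gas phase.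

What do you get when you take the dispersion term away? The barrier now comes out as a 13.1 kcal/mol barrier in electronic energy above the reactant at its lowest located minimum at B3LYP/def2-SVP//B3LYP-D3(BJ)/def2-SVP in the gas phase. For the two ends you have a -24.1 kcal/mol reaction energy in electronic energy between the reactant and the product, each at its lowest located minimum at B3LYP/def2-SVP//B3LYP-D3(BJ)/def2-SVP in the gas phase. At B3LYP-D3(BJ)/def2-SVP, in electronic energy, the D3(BJ) dispersion term moves the barrier, counted from the reactant at its lowest located minimum, by 0.8 kcal/mol: the two values count as about the same.

Next, put the dispersion term back and go through the basis sets, one after another. Here is the first: the step has a 12.6 kcal/mol barrier in electronic energy above the reactant at its lowest located minimum at B3LYP-D3(BJ)/6-31G(d)//B3LYP-D3(BJ)/def2-SVP in the gas phase. Its two ends are separated by a -19.5 kcal/mol reaction energy in electronic energy between the reactant and the product, each at its lowest located minimum at B3LYP-D3(BJ)/6-31G(d)//B3LYP-D3(BJ)/def2-SVP in the gas phase. Set against B3LYP-D3(BJ)/def2-SVP, B3LYP-D3(BJ)/6-31G(d)//B3LYP-D3(BJ)/def2-SVP moves the barrier, counted from the reactant at its lowest located minimum, by 0.3 kcal/mol: the two values count as about the same; both barriers are in electronic energy in the gas phase.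

And the second? This time you find a 16.0 kcal/mol barrier in electronic energy above the reactant at its lowest located minimum at B3LYP-D3(BJ)/def2-TZVP//B3LYP-D3(BJ)/def2-SVP in the gas phase. The ends of the step come with a -11.9 kcal/mol reaction energy in electronic energy between the reactant and the product, each at its lowest located minimum at B3LYP-D3(BJ)/def2-TZVP//B3LYP-D3(BJ)/def2-SVP in the gas phase. Set against B3LYP-D3(BJ)/def2-SVP, B3LYP-D3(BJ)/def2-TZVP//B3LYP-D3(BJ)/def2-SVP raises the barrier, counted from the reactant at its lowest located minimum, by 3.7 kcal/mol; both barriers are in electronic energy in the gas phase.

Two levels remain, so take them in turn. The first brings a 21.5 kcal/mol barrier in electronic energy above the reactant at its lowest located minimum at M06-2X/def2-TZVP//B3LYP-D3(BJ)/def2-SVP in the gas phase. Its figure for the ends of the step is a -14.9 kcal/mol reaction energy in electronic energy between the reactant and the product, each at its lowest located minimum at M06-2X/def2-TZVP//B3LYP-D3(BJ)/def2-SVP in the gas phase. Set against B3LYP-D3(BJ)/def2-SVP, M06-2X/def2-TZVP//B3LYP-D3(BJ)/def2-SVP raises the barrier, counted from the reactant at its lowest located minimum, by 9.2 kcal/mol; both barriers are in electronic energy in the gas phase.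

What does the last one give you? The calculation has a 22.6 kcal/mol barrier in electronic energy above the reactant at its lowest located minimum at ωB97M-V/def2-TZVP//B3LYP-D3(BJ)/def2-SVP in the gas phase. Beside it stands a -14.3 kcal/mol reaction energy in electronic energy between the reactant and the product, each at its lowest located minimum at ωB97M-V/def2-TZVP//B3LYP-D3(BJ)/def2-SVP in the gas phase. Set against B3LYP-D3(BJ)/def2-SVP, ωB97M-V/def2-TZVP//B3LYP-D3(BJ)/def2-SVP raises the barrier, counted from the reactant at its lowest located minimum, by 10.3 kcal/mol; both barriers are in electronic energy in the gas phase.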